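`C=C/[CH:3]=[N+:7](/C)[O-:6].c1ccc(C[C:1]#[CH:5])nc1`

Let us start with what is on the board. C3 carries a vinyl group and one hydrogen, and it is doubly bonded to N7. N7 bears a methyl group and a positive formal charge, and O6 on N7 bears the negative one. On the other partner, C5 is the terminal alkyne carbon with its hydrogen, and C1 carries a methylene group leading to a pyridine ring.

The reaction as drawn is `C=C/[CH:3]=[N+:7](/C)[O-:6].c1ccc(C[C:1]#[CH:5])nc1>>C=C[C@@H:3]1[N:7](C)[O:6][C:1](Cc2ccccn2)=[CH:5]1`.

As drawn, from left to right, this step is a 1,3-dipolar cycloaddition of a nitrone to an alkyne.

Two bonds form, C3-C5 and O6-C1, and C3, N7, O6, C1 and C5 close a five-membered ring. C3-N7 drops to a single bond, and C5-C1 drops to a double bond.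

How hard should this be? The forecaster reasoned that the vinyl group on C3 would lower the energy of the nitrone and leave it a bit less reactive. The forecaster judged the group on C1 an ordinary alkyl substituent, so it thought the alkyne unactivated. Such an alkyne should need a somewhat higher barrier than an electron-poor partner. Bending toward the transition state should also cost an alkyne more than an alkene. For the overall energy, the forecaster reasoned that forming two sigma bonds would release energy. The double bond kept in the ring should add driving force. Lost conjugation with the vinyl group should temper this.

Now we fix our terms: here the level is ωB97M-V/def2-TZVP//B3LYP-D3(BJ)/def2-SVP in the gas phase, energies are told in electronic energy and a barrier is measured from the separated molecules, save where something else is named. In the calculation the step asks for a barrier that comes to 14.4 kcal/mol above the separated molecules, in electronic energy at ωB97M-V/def2-TZVP//B3LYP-D3(BJ)/def2-SVP in the gas phase. As for the height of the climb, the blind forecast of 16.0 kcal/mol for the barrier in electronic energy above the separated molecules at ωB97M-V/def2-TZVP//B3LYP-D3(BJ)/def2-SVP in the gas phase turned out 1.6 kcal/mol too high, which counts as a hit.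

Let us walk through the kinds of energy. Zero-point energy takes us to a barrier that comes to 15.4 kcal/mol above the separated molecules, in electronic energy with zero-point energy at ωB97M-V/def2-TZVP//B3LYP-D3(BJ)/def2-SVP in the gas phase. Enthalpy gives a barrier that comes to 14.9 kcal/mol above the separated molecules, in enthalpy at ωB97M-V/def2-TZVP//B3LYP-D3(BJ)/def2-SVP in the gas phase. Free energy comes next, with a barrier that comes to 28.4 kcal/mol above the separated molecules, in free energy (harmonic, 1 atm) at ωB97M-V/def2-TZVP//B3LYP-D3(BJ)/def2-SVP in the gas phase.

The treatment of low modes after Grimme gives each vibration an entropy between that of a harmonic oscillator and that of a free rotor, closer to the rotor the softer the vibration, while zero-point energy and enthalpy stay harmonic. That treatment brings us to a barrier that comes to 29.3 kcal/mol above the separated molecules, in free energy (low modes after Grimme, 1 atm) at ωB97M-V/def2-TZVP//B3LYP-D3(BJ)/def2-SVP in the gas phase.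

The standard state is the remaining change. The harmonic route arrives at a barrier that comes to 26.5 kcal/mol above the separated molecules, in free energy (harmonic, 1 M) at ωB97M-V/def2-TZVP//B3LYP-D3(BJ)/def2-SVP in the gas phase. The low-mode route arrives at a barrier that comes to 27.4 kcal/mol above the separated molecules, in free energy (low modes after Grimme, 1 M) at ωB97M-V/def2-TZVP//B3LYP-D3(BJ)/def2-SVP in the gas phase.

So far every count has begun at the separated molecules. The other starting point is the complex of the two partners, the minimum at the reactant end of the path. From there we read a barrier that comes to 20.5 kcal/mol above the complex of the two partners, in electronic energy at ωB97M-V/def2-TZVP//B3LYP-D3(BJ)/def2-SVP in the gas phase. Enthalpy on that zero shows a barrier that comes to 19.5 kcal/mol above the complex of the two partners, in enthalpy at ωB97M-V/def2-TZVP//B3LYP-D3(BJ)/def2-SVP in the gas phase. Free energy there shows a barrier that comes to 23.0 kcal/mol above the complex of the two partners, in free energy (harmonic, 1 M) at ωB97M-V/def2-TZVP//B3LYP-D3(BJ)/def2-SVP in the gas phase. With the low modes treated as before, we have a barrier that comes to 22.0 kcal/mol above the complex of the two partners, in free energy (low modes after Grimme, 1 M) at ωB97M-V/def2-TZVP//B3LYP-D3(BJ)/def2-SVP in the gas phase.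

Where does the step lead? We write down a reaction energy that comes to -46.6 kcal/mol between the separate, relaxed molecules of the two sides, in electronic energy at ωB97M-V/def2-TZVP//B3LYP-D3(BJ)/def2-SVP in the gas phase. The blind forecast of -40.0 kcal/mol for the reaction energy in electronic energy between the separate, relaxed molecules of the two sides at ωB97M-V/def2-TZVP//B3LYP-D3(BJ)/def2-SVP in the gas phase turned out 6.6 kcal/mol too high. We note a reaction energy that comes to -40.4 kcal/mol between the minima at the two ends of the path, in electronic energy at ωB97M-V/def2-TZVP//B3LYP-D3(BJ)/def2-SVP in the gas phase. We also have a reaction energy that comes to -35.2 kcal/mol between the minima at the two ends of the path, in electronic energy at B3LYP-D3(BJ)/def2-SVP in the gas phase.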